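`N#CC[C:3](CC#N)=[S+:9][O-:5].c1coc([C:4]#[CH:6])n1`

Which end of the alkyne bonds to C3 and which to O5 when these two molecules meet, and how high is the barrier each way?

Look at the neighbours of each reacting atom before anything else. In `N#CC[C:3](CC#N)=[S+:9][O-:5]` the carbon C3 bears two cyanomethyl arms and a double bond to S9, and S9 bears the terminal oxygen O5. In `c1coc([C:4]#[CH:6])n1` the triple bond runs between C4, which bears the oxazole ring, and C6, which bears only a hydrogen. C3 and O5 are the two ends of one three-atom unit, and C4 and C6 are the two ends of the alkyne. A new ring can close from these ends, and it holds C3, S9, O5 and the two alkyne carbons.

There are two ways to pair the ends, and two bonds form on each. On the path named substituted carbon at carbon, C4 bonds to C3: C3-C4 forms, O5-C6 forms, and the product is `N#CC[C:3]1(CC#N)[S:9][O:5][CH:6]=[C:4]1c1ncco1`. On the path named substituted carbon at oxygen, C4 bonds to O5: C3-C6 forms, O5-C4 forms, and the product is `N#CC[C:3]1(CC#N)[CH:6]=[C:4](c2ncco2)[O:5][S:9]1`. On both, C3-S9 drops to a single bond and the alkyne bond drops to a double bond. S9 stays bonded to C3 and O5 in either product, and the oxazole ring stays on C4. What differs is the order around the new ring. In the first product the hydrogen-bearing carbon C6 stands next to O5 and C4 stands next to C3. In the second product C4 stands next to O5 and C6 stands next to C3.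

Here is what one would expect from the drawings alone. The forecaster reasoned that C3 would become a quaternary centre and that it was the most encumbered atom in the system. The forecaster argued that pairing C3 with the bare carbon C6 would keep the two cyanomethyl arms away from the oxazole ring. It judged that the small oxygen O5 would tolerate the substituted carbon C4. It reasoned that a frontier-orbital match should pair C3 with C6 and O5 with C4, with the larger coefficients on C3 and C6. The forecaster expected that the substituted carbon at oxygen path would have the lower barrier, with a gap set mostly by the arms kept clear of the ring.

Energies are given in electronic energy at ωB97M-V/def2-TZVP//B3LYP-D3(BJ)/def2-SVP in the gas phase, unless something else is named, and a barrier is counted from the separated molecules. The blind forecast that the substituted carbon at oxygen path would have the lower barrier does not hold: the barrier in electronic energy above the separated molecules at ωB97M-V/def2-TZVP//B3LYP-D3(BJ)/def2-SVP in the gas phase on the substituted carbon at carbon path, 17.3 kcal/mol, is lower than that on the substituted carbon at oxygen path, 21.2 kcal/mol. On the size of the gap, the blind forecast of 3.0 kcal/mol for the gap by which the substituted carbon at oxygen path would lie below the other, both barriers taken in electronic energy above the separated molecules at ωB97M-V/def2-TZVP//B3LYP-D3(BJ)/def2-SVP in the gas phase, came out 6.9 kcal/mol too large.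

Now set the two paths side by side. The barrier in electronic energy above the separated molecules at ωB97M-V/def2-TZVP//B3LYP-D3(BJ)/def2-SVP in the gas phase of the substituted carbon at oxygen path lies 3.9 kcal/mol above that of the substituted carbon at carbon path, and the substituted carbon at carbon path is favoured over the substituted carbon at oxygen path, of the paths computed. A second pair of barriers stands beside these: the barrier in electronic energy above the separated molecules at B3LYP-D3(BJ)/def2-SVP in the gas phase on the substituted carbon at oxygen path, 9.9 kcal/mol, is higher than that on the substituted carbon at carbon path, 5.9 kcal/mol. Turning to the products, the reaction energy in electronic energy between the separate, relaxed molecules of the two sides at ωB97M-V/def2-TZVP//B3LYP-D3(BJ)/def2-SVP in the gas phase on the substituted carbon at carbon path, -61.5 kcal/mol, is lower than that on the substituted carbon at oxygen path, -56.3 kcal/mol.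

What sets the two transition states apart? The charges are IAO charges and the bond orders are of Wiberg's kind, in the IAO basis, at B3LYP-D3(BJ)/def2-SVP. Each transition state has the reacting atoms in a ring of five atoms, and the transition state is early in both paths. Take the new bonds one path at a time. C3-C4 has made 27% of its change in bond order at the transition state of the substituted carbon at carbon path, and O5-C6 has made 32% of its change in bond order. O5-C6 and C3-C4 are about equally far along at the transition state of the substituted carbon at carbon path. Across the fork, C3-C6 has made 41% of its change in bond order at the transition state of the substituted carbon at oxygen path, and O5-C4 has made 16% of its change in bond order. C3-C6 is further along than O5-C4 at the transition state of the substituted carbon at oxygen path.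

Now the charges, atom by atom. At the carbon with the two cyanomethyl arms, the charge on C3 at the transition state of the substituted carbon at carbon path, -0.10 e, and that at the transition state of the substituted carbon at oxygen path, -0.11 e, are about the same. The alkyne carbons carry -0.14 e on C4 at the transition state of the substituted carbon at carbon path and -0.07 e on C6. On the other path the same two carbons carry -0.19 e on C6 at the transition state of the substituted carbon at oxygen path and 0.03 e on C4. That leaves the terminal oxygen. The charge on O5 at the transition state of the substituted carbon at oxygen path, -0.73 e, is more negative than that at the transition state of the substituted carbon at carbon path, -0.66 e.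

Does the charge on O5 at the transition state go along with the barrier?

In this pair the lower barrier in electronic energy above the separated molecules at ωB97M-V/def2-TZVP//B3LYP-D3(BJ)/def2-SVP in the gas phase goes with the less negative charge on O5 at the transition state.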